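Take the reaction as drawn, and look at what sits on its reacting atoms: `Clc1ccc(/[CH:9]=[CH:3]/[CH2:5][SiH3:7])cc1>>Clc1ccc([C@@H:9]([SiH3:7])[CH:3]=[CH2:5])cc1`. The step drawn here, read from left to right, is a 1,3-silyl shift of an allylsilane. What do you see in the reactant? A chain of three carbons, C9, C3 and C5, stands on a benzene ring, and that ring carries a chlorine para to the chain. C9 is the ring end of the chain: it bears the para-chlorophenyl ring and one hydrogen, and a double bond joins it to C3, drawn E. C3 bears one hydrogen. C5 is a methylene carbon, and on it stands Si7, the silicon of a silyl group with three hydrogens. So the silicon stands at one end of the three-carbon unit and the ring at the other. Which atoms take part? Four of them: Si7, C5, C3 and C9. The chlorine and the ring keep their connections, and every hydrogen stays on the atom that holds it in the reactant. What changes between the two structures? Si7-C5 breaks. Si7-C9 forms. C5-C3 rises to a double bond. C3-C9 drops to a single bond. What is new in the product? C9 now bears Si7, and C5 is a methylene end with a double bond to C3. Four different groups stand on C9: silyl, para-chlorophenyl, hydrogen and vinyl. It is a stereocentre, drawn as one configuration. Geometries from B3LYP-D3(BJ)/def2-SVP; on them electronic energies in the gas phase, barriers from the reactant at its lowest located minimum. The barrier of this step: 48.1 kcal/mol at B3LYP-D3(BJ)/def2-SVP; 47.3 kcal/mol at ωB97M-V/def2-TZVP; the move, -0.8 kcal/mol. For that change the class's median is -1.4 kcal/mol over 135 steps computed alike; eight of ten lie between -2.7 kcal/mol and 0.0 kcal/mol; this step lies inside that span. What to allow for on a next step of this class computed alike: 1.4 kcal/mol around the barrier at B3LYP-D3(BJ)/def2-SVP with the class's median added, as in eight of ten or more of these steps. For this step too the sum came within the allowance: 46.7 kcal/mol, 0.6 kcal/mol from its barrier at ωB97M-V/def2-TZVP; taken as it is, the barrier at B3LYP-D3(BJ)/def2-SVP misses that at ωB97M-V/def2-TZVP by 0.8 kcal/mol; this step is one of the 135 steps counted.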